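Which bonds have to be made and broken in `C[C:3]1=[C:1](c2c(F)c(F)c(F)c(F)c2F)[CH2:5][CH:11]=[CH:4][CH2:9]1>>C[c:3]1[c:1](-c2c(F)c(F)c(F)c(F)c2F)[cH:5][cH:11][cH:4][cH:9]1.[H][H]`?

The step drawn here, read from left to right, is a loss of dihydrogen from a cyclohexa-1,4-diene to an arene. The bond to be made is H5-H9, and the bonds to be broken are H5-C5 and C9-H9. The reactant has a six-membered ring of carbon atoms, running C3, C1, C5, C11, C4, C9 and back to C3. C5 and C9 are its two methylene carbons, and they stand opposite each other in the ring. H5 is one of the two hydrogens on C5, with C1 and C11 as ring neighbours of that carbon. H9 is one of the two hydrogens on C9, whose ring neighbours are C3 and C4. C1 carries a pentafluorophenyl group, a benzene ring with five fluorine atoms, and C3 carries a methyl group. These two substituents stand on neighbouring ring carbons.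

One product is dihydrogen, made of H5 and H9. The other is a benzene ring with one hydrogen apiece on C5, C11, C4 and C9. The bonds C5-C1, C5-C11, C3-C9 and C9-C4, drawn single in the reactant, gain double-bond character in that ring. C1-C3 and C4-C11, drawn double in the reactant, are bonds of the same ring in the product.

The barriers told here are electronic energies, all at B3LYP-D3(BJ)/def2-SVP; every structure stays as optimised in the gas phase; a solvent model changes the energy alone; each barrier stands above the reactant at its lowest located minimum. This step's barrier stands at 46.1 kcal/mol in the gas phase and at 45.9 kcal/mol in a conductor-like polarizable continuum model of toluene, a shift of -0.2 kcal/mol with the change of medium. In the class as counted, 117 steps, this change of medium moves the barrier by -0.2 kcal/mol in the median; -0.3 kcal/mol to -0.1 kcal/mol covers eight of ten steps; this step is one of the counted; it lies within that span. With a further step of the class in view, the barrier in the gas phase less 0.2 kcal/mol serves as the estimate of the one in the conductor-like model of toluene; that estimate has a margin of 0.1 kcal/mol (so far does the span reach from its median); the margin takes up the spread of the shift: how near a continuum model comes to a real solvent is another matter. For the step at hand, 46.1 kcal/mol less 0.2 kcal/mol gives 45.9 kcal/mol, the very value computed in the conductor-like model of toluene, to the tenth; had nothing been taken off, 0.2 kcal/mol would lie between the two.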